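`COC(=O)c1ccc([S@:9]([CH2:1][CH:4]=[CH2:5])=[O:8])cc1>>COC(=O)c1ccc([S:9][O:8][CH2:5][CH:4]=[CH2:1])cc1`

`C1CC([S@:9]([CH2:1][CH:4]=[CH2:5])=[O:8])C1>>C1CC([S:9][O:8][CH2:5][CH:4]=[CH2:1])C1`

Taken from left to right as drawn, each of the two reactions is a [2,3]-sigmatropic rearrangement of an allylic sulfoxide or selenoxide (the Mislow-Evans type).

A single group is swapped between the two reactions: a benzene ring bearing a methoxycarbonyl group in the 4-(methoxycarbonyl)phenyl member, a four-membered carbon ring in the cyclobutyl member. On the left-hand side of each stands an allylic sulfoxide. S9 is bonded to the changed group, carries O8 by a double bond and holds the allyl chain at C1, its methylene end; C4 is the middle carbon of that chain, and C5 is the terminal alkene carbon. On the right-hand side, the atoms run in a row from S9 to O8 to C5, and C1 is now the terminal alkene carbon. The new bond on the right-hand side is C5-O8, which forms, and C1-S9 breaks. C5-C4 drops to a single bond, C4-C1 rises to a double bond, and S9-O8 drops to a single bond.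

The changed group is bonded to S9 on both sides, and S9 is an atom whose bonds change. In the 4-(methoxycarbonyl)phenyl member, the ring carbon attached to S9 sits next to that atom, and the methoxycarbonyl group lies further off, across the ring from S9. In the cyclobutyl member, one ring carbon is attached to S9, and the other three lie further off.

The four reaction energies are electronic energies, computed for the gas phase; for both members the reaction energy is taken between the reactant and the product, each at its lowest located minimum, right-hand side less left-hand side; a difference of 1.0 kcal/mol or less is too close to call; above that, the lower reaction energy is the more negative or less positive one; the structures of reactants and products were optimised once, at B3LYP-D3(BJ)/def2-SVP, and both levels use them.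

Taken at B3LYP-D3(BJ)/def2-SVP, the reaction energy is -10.7 kcal/mol in the 4-(methoxycarbonyl)phenyl member's case and -7.2 kcal/mol in the cyclobutyl member's: a difference of 3.5 kcal/mol, and the 4-(methoxycarbonyl)phenyl member lies lower.

For the reaction energy at ωB97M-V/def2-TZVP the calculation returns 0.0 kcal/mol for the 4-(methoxycarbonyl)phenyl member and 2.4 kcal/mol for the cyclobutyl member; the 4-(methoxycarbonyl)phenyl member's reaction energy is the lower of the two, by 2.4 kcal/mol.

Run the cyclobutyl member's reaction forwards and the 4-(methoxycarbonyl)phenyl member's backwards, on paper: the energy of that exchange is the cyclobutyl member's reaction energy less the 4-(methoxycarbonyl)phenyl member's.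

The step from B3LYP-D3(BJ)/def2-SVP to ωB97M-V/def2-TZVP changes the reaction energy of the 4-(methoxycarbonyl)phenyl member by +10.7 kcal/mol and that of the cyclobutyl member by +9.6 kcal/mol; the difference was +3.5 kcal/mol and becomes +2.4 kcal/mol: a change of 1.1 kcal/mol.

The count for this class covers 155 pairs built from 130 reactions: signs aside, the median is 9.6 kcal/mol for a reaction energy's shift and 0.8 kcal/mol for a difference's change, and 1.3 kcal/mol bounds the change in eight pairs out of ten; of 103 pairs with a lower member at B3LYP-D3(BJ)/def2-SVP, that member is still the lower at ωB97M-V/def2-TZVP in 79, the other one in 1, and the call is too close in 23; this pair was itself counted for the class.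

Given a further pair from this class, no correction is applied: the difference at B3LYP-D3(BJ)/def2-SVP is taken over at ωB97M-V/def2-TZVP, and eight times out of ten that misses by 1.3 kcal/mol or less; the lower member stays the lower in 79 of 103 pairs that can be ranked; single reaction energies are shifted at least twice as much, 9.6 kcal/mol against 0.8 kcal/mol in the median; the 1.3 kcal/mol reflects how the differences scatter, not how accurate either level is.

For this pair the rule is off by 1.1 kcal/mol, a miss within the 1.3 kcal/mol that covers eight pairs in ten; the ranking is the same both times: the 4-(methoxycarbonyl)phenyl member lies lower at B3LYP-D3(BJ)/def2-SVP and at ωB97M-V/def2-TZVP.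

How often such an estimate holds was counted on some computed cases of the class; for further cases it may hold less often.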